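`Fc1c(F)c(F)c([C:6]([CH:4]=[C:10]=[O:5])=[O:2])c(F)c1F.CO[C:3]#[CH:9]>>CO[c:3]1[o:2][c:6](-c2c(F)c(F)c(F)c(F)c2F)[cH:4][c:10](=[O:5])[cH:9]1`

`FC(F)[C:6]([CH:4]=[C:10]=[O:5])=[O:2].CO[C:3]#[CH:9]>>CO[c:3]1[o:2][c:6](C(F)F)[cH:4][c:10](=[O:5])[cH:9]1`

Taken from left to right as drawn, the one reaction is a [4+2] cycloaddition of an alpha-oxoketene with an alkyne to a 4H-pyran-4-one and so is the other.

One group is swapped between the two drawings: the pentafluorophenyl member has a pentafluorophenyl ring on C6, and the difluoromethyl member has a difluoromethyl group there. On the left-hand side of each reaction stand two molecules. One is the alpha-oxoketene, a chain that runs from the ketone oxygen O2 through C6 and C4 to the ketene carbon C10, which ends in O5. The other is the alkyne, with a methoxy group on C3 and a hydrogen on C9. On the right-hand side stands one molecule with a six-membered ring. Its ring atoms, in order, are O2, C3, C9, C10, C4 and C6. Both members call for the same bond changes. Two bonds form: O2-C3 joins the ketone oxygen to the alkyne carbon that bears the methoxy group, and C10-C9 joins the ketene carbon to the alkyne carbon that bears the hydrogen. No bond breaks outright. O2-C6 drops to a single bond, C4-C10 drops to a single bond, and C6-C4 rises to a double bond. C3-C9 is a triple bond on the left-hand side and a double bond on the right-hand side. The swapped group stands on C6 on both sides. C6 is an atom whose bonds change, and it is bonded to O2, one end of the new O2-C3 bond.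

The reaction energies compared are electronic ones, from the single level B3LYP-D3(BJ)/def2-SVP; either member's reaction energy is a difference between the separate, relaxed molecules of the two sides: right-hand side less left-hand side; the same structures, those optimised in the gas phase, are used in both media; which member has the lower, that is the more negative, reaction energy is said only for differences above 1.0 kcal/mol.

The pentafluorophenyl member has a reaction energy of -75.9 kcal/mol in the gas phase, the difluoromethyl member one of -73.5 kcal/mol, so that the pentafluorophenyl member lies 2.4 kcal/mol lower.

The pentafluorophenyl member's reaction energy in a conductor-like polarizable continuum model of toluene amounts to -75.7 kcal/mol, the difluoromethyl member's to -73.4 kcal/mol; the difference comes to 2.3 kcal/mol, and the lower value belongs to the pentafluorophenyl member.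

On paper, the difluoromethyl member's reaction forwards and the pentafluorophenyl member's backwards add up to an exchange, whose energy is the difluoromethyl member's reaction energy less the pentafluorophenyl member's.

The pentafluorophenyl member's reaction energy shifts by +0.2 kcal/mol between the gas phase and the conductor-like model of toluene; the difluoromethyl member's shifts by +0.1 kcal/mol: the difference goes from +2.4 kcal/mol to +2.3 kcal/mol, a change of 0.1 kcal/mol.

Within the class (333 counted pairs from 229 reactions), a reaction energy shifts by 0.6 kcal/mol in the median, a difference by 0.2 kcal/mol (sizes only); eight in ten differences change by 0.5 kcal/mol at most; ranking is possible in the gas phase for 217 pairs: in the conductor-like model of toluene the ranking comes out the same in 207, opposite in none, too close to call in 10; this pair was itself counted.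

In the case of one more pair from this class, take the difference as it stands in the gas phase and use that value in the conductor-like model of toluene: eight pairs out of ten stay within 0.5 kcal/mol; the ranking is kept in 207 of 217 ranked pairs; one reaction energy alone shifts by 0.6 kcal/mol in the median, at least double the 0.2 kcal/mol of a difference; agreement between the two settings is counted; the accuracy of the continuum model is a separate matter.

Carried over unchanged, this pair's difference would be off by 0.1 kcal/mol, within the 0.5 kcal/mol allowed; the ranking is the same both times: the pentafluorophenyl member lies lower in the gas phase and in the conductor-like model of toluene.

How often such an estimate holds was counted on some computed cases of the class; for further cases it may hold less often.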